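The methoxy member is `C/[N+:8]([CH2-:6])=[CH:3]/[C:1](C)=O.CO[CH:7]=[CH2:9]>>CO[C@H:7]1[C@@H:3]([C:1](C)=O)[N:8](C)[CH2:6][CH2:9]1`, and the methyl member is `C/[N+:8]([CH2-:6])=[CH:3]/[C:1](C)=O.C[CH:7]=[CH2:9]>>C[N:8]1[CH2:6][CH2:9][C@@H:7](C)[C@H:3]1[C:1](C)=O`. As drawn, from left to right, either reaction is a 1,3-dipolar cycloaddition of an azomethine ylide to an alkene.

The single change between the two structures lies on the alkene carbon C7, which bears a methoxy group in the methoxy member and a methyl group in the methyl member. The ylide is the same molecule in both reactions, built on a chain of three atoms: C6, N8 and C3. C6 is a methylene end with a formal negative charge. N8 carries a formal positive charge and a methyl group and is double-bonded to C3, and C3 holds one hydrogen and an acetyl group, attached through C1. The alkene is methyl vinyl ether in the methoxy member and propene in the methyl member; its other carbon, C9, is a terminal methylene in both. Two bonds form, C3-C7 and C6-C9, and none breaks as drawn; C3-N8 and C7-C9 each drop to a single bond. The changed group sits directly on a reacting atom: C7 is one end of the new C3-C7 bond. Each product is a neutral, saturated five-membered ring with one nitrogen, a pyrrolidine. On that ring, N8 keeps its methyl group, C3 its acetyl group, and C7, now next to C3, the methoxy or methyl group.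

The barriers are given in electronic energy, in the gas phase; one set of geometries, from B3LYP-D3(BJ)/def2-SVP, serves both levels; either member's barrier starts from the separated molecules; no lower barrier is named where the two lie within 1.0 kcal/mol. At M06-2X/def2-TZVP one finds a barrier of 7.0 kcal/mol for the methoxy member and of 5.6 kcal/mol for the methyl member: the two lie 1.4 kcal/mol apart, and the methyl member has the lower barrier. At ωB97M-V/def2-TZVP, the methoxy member has a barrier of 7.2 kcal/mol and the methyl member one of 6.0 kcal/mol; the gap is 1.2 kcal/mol, and the lower barrier is the methyl member's. Between M06-2X/def2-TZVP and ωB97M-V/def2-TZVP the two barriers move by +0.2 kcal/mol (the methoxy member) and +0.4 kcal/mol (the methyl member); the gap, the methyl member's barrier less the methoxy member's, goes from -1.4 kcal/mol to -1.2 kcal/mol: a move of 0.2 kcal/mol. With 128 pairs of 141 reactions of this class counted, a gap moves by 0.2 kcal/mol in the median where a barrier moves by 0.2 kcal/mol (sizes alone), and by 0.4 kcal/mol or less in eight pairs of ten; counted over the 89 pairs whose gap is called at M06-2X/def2-TZVP: the same order at ωB97M-V/def2-TZVP in 85, the other order in none, too close to call in 4; this pair is one of those counted. If a further pair of this class is in question, the gap at M06-2X/def2-TZVP stands for the gap at ωB97M-V/def2-TZVP, give or take 0.4 kcal/mol in eight cases of ten; a barrier by itself moves by 0.2 kcal/mol in the median, no further than a gap (0.2 kcal/mol); these numbers are on the change of level alone, not on how true either level is. Here the gap moves by 0.2 kcal/mol, which is within the allowance of 0.4 kcal/mol; the methyl member has the lower barrier at M06-2X/def2-TZVP and at ωB97M-V/def2-TZVP alike: the order holds.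

How often such an estimate holds was counted on some computed cases of the class; for further cases it may hold less often.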